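On seeing the two molecules, the forecaster thought their electronic match would be poor. Here is what it saw: `C[N:9]=[N+:4]=[N-:2].C[C:1]#[C:5]c1cccc(C#N)c1>>C[n:9]1[n:4][n:2][c:5](-c2cccc(C#N)c2)[c:1]1C`. As drawn, from left to right, this step is a 1,3-dipolar cycloaddition of an azide to an alkyne. Partner A is `C[N:9]=[N+:4]=[N-:2]`, which bears N2, N4 and N9, and partner B is `C[C:1]#[C:5]c1cccc(C#N)c1`, which bears C1 and C5.

Read the drawing with me before anything else. N9 carries a methyl group, and C1 carries the other methyl group. C5 carries the aryl ring with its cyano group, and N4 stands between N9 and N2 in the chain. Where do the new bonds go? N9-C1 forms and N2-C5 forms. You end with a product ring of five atoms.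

Now put yourself in the forecaster's place. What would you make of the barrier? The forecaster reasoned that a disubstituted alkyne was only weakly polarised. It expected the cyano-bearing ring to help slightly. It thought the methyl on the other carbon would push density back. The forecaster guessed its barrier from that poor match.

And the new bonds? The forecaster mistook N2 for the more nucleophilic end, which in an azide is the substituted nitrogen, N9. It thought C5 was the better acceptor, probably wrongly, since the cyano-bearing ring should give that role to the far carbon, C1. It expected N2-C5 to be the shorter of the two bonds. It thought N9-C1 would lag with a methyl group on each of its atoms. The forecaster guessed a length for each.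

What about the look of the transition state? The forecaster reasoned that the forming bonds would still be long and the alkyne only partly bent. It reasoned that the reaction would release a great deal of energy, and it concluded that the transition state would sit in the middle of the path.

Now for the calculation. Start with the height. Energies are given in electronic energy at ωB97X-D/def2-TZVP//B3LYP-D3(BJ)/def2-SVP in the gas phase, unless something else is named, and a barrier is counted from the separated molecules. What does that come to? With the saddle point and the minima on both sides kept as optimised at B3LYP-D3(BJ)/def2-SVP, the barrier in electronic energy above the separated molecules in the gas phase comes to 15.8 kcal/mol at B3LYP-D3(BJ)/def2-SVP, 21.7 kcal/mol at B3LYP/6-31G(d), 19.7 kcal/mol at B3LYP-D3(BJ)/def2-TZVP, 21.2 kcal/mol at ωB97X-D/6-311+G(d,p) and 23.8 kcal/mol at ωB97X-D/def2-TZVP. The blind forecast of 26.0 kcal/mol for the barrier in electronic energy above the separated molecules at ωB97X-D/def2-TZVP//B3LYP-D3(BJ)/def2-SVP in the gas phase was 2.2 kcal/mol too high.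

How does the climb divide between the two partners? The 17.7 kcal/mol of electronic energy to distort partner A, the 11.4 kcal/mol of electronic energy to distort partner B and the electronic interaction energy of -13.3 kcal/mol between them add up to the barrier of 15.8 kcal/mol in electronic energy above the separated molecules at B3LYP-D3(BJ)/def2-SVP in the gas phase. Set the two distortions side by side, and the electronic distortion energy of partner B at B3LYP-D3(BJ)/def2-SVP in the gas phase, 11.4 kcal/mol, is smaller than that of partner A, 17.7 kcal/mol. Over the whole step, the calculation arrives at a -73.4 kcal/mol reaction energy in electronic energy between the separate, relaxed molecules of the two sides at ωB97X-D/def2-TZVP//B3LYP-D3(BJ)/def2-SVP in the gas phase.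

Back to the geometry. The optimised saddle point has a single imaginary frequency of 393i cm-1. At that structure the reacting atoms form a ring of five atoms. Its geometry has N9-C1 measuring 2.19 Å at the transition state. The forecast of 2.30 Å for N9-C1 was 0.11 Å too long, which counts as a hit. The other new bond comes next, with N2-C5 measuring 2.21 Å. The forecast of 2.17 Å for N2-C5 was 0.04 Å too short, which counts as a hit.

What about the bonding at that point? Bond orders are Wiberg bond orders in the IAO basis and charges are IAO charges, at B3LYP-D3(BJ)/def2-SVP. The two forming bonds come in with an N9-C1 bond order of 0.27 at the transition state and an N2-C5 bond order of 0.28. Inside the two partners, the same structure keeps an N9-N4 bond order of 1.47, an N4-N2 bond order of 2.12 and a C1-C5 bond order of 2.42. How far along is that? On average the two forming bonds stand at 21% of their change in bond order. The blind forecast that the transition state would be central does not hold: this is an early transition state.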